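`O=C1CC[N+:4](=[CH2:7])[N-:2]1.C1CC1[C:5]#[CH:3]>>O=C1CC[N:4]2[CH2:7][C:5](C3CC3)=[CH:3][N:2]12`

`O=C1CC[N+:4](=[CH2:7])[N-:2]1.FC(F)(F)[C:5]#[CH:3]>>O=C1CC[N:4]2[CH2:7][C:5](C(F)(F)F)=[CH:3][N:2]12`

One class holds both reactions shown: taken from left to right as drawn, either one is a 1,3-dipolar cycloaddition of an azomethine imine to an alkyne.

A single group separates the two structures: the cyclopropyl member carries a cyclopropyl group on C5 where the trifluoromethyl member carries a trifluoromethyl group. The left-hand side of each reaction holds two molecules. One is the azomethine imine, the same molecule in both members: a five-membered ring with a carbonyl group, in which N4 bears the positive charge and is double-bonded to the methylene carbon C7 outside the ring, while N2, bonded to N4 and to the carbonyl carbon, bears the negative charge. The other is a terminal alkyne, with C5 triple-bonded to C3. The right-hand side holds one molecule without formal charges, in which two five-membered rings share the N4-N2 bond. The new ring runs through N4, C7, C5, C3 and N2. Two bonds are present there that the left-hand side lacks: C7-C5 and N2-C3. C7-N4 drops to a single bond, and C5-C3 is a double bond on the right-hand side. No bond is lost outright. On both sides the changed group stands on C5 itself, an atom whose bonds change.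

Either member's reaction energy is a difference between the separate, relaxed molecules of the two sides: right-hand side less left-hand side; what is compared throughout is the electronic reaction energy in the gas phase; reactants and products keep the structures optimised at B3LYP-D3(BJ)/def2-SVP, at whichever level their energy is computed; reaction energies are ranked with their signs, the more negative being the lower, and not ranked at 1.0 kcal/mol or less apart.

Taken at B3LYP-D3(BJ)/def2-SVP, the reaction energy is -60.0 kcal/mol in the cyclopropyl member's case and -68.7 kcal/mol in the trifluoromethyl member's: the trifluoromethyl member is lower in reaction energy by 8.7 kcal/mol.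

At B3LYP-D3(BJ)/def2-TZVP, -50.9 kcal/mol is computed as the reaction energy of the cyclopropyl member, -59.1 kcal/mol as that of the trifluoromethyl member, so that the trifluoromethyl member lies 8.2 kcal/mol lower.

On paper, the trifluoromethyl member's reaction forwards and the cyclopropyl member's backwards add up to an exchange, whose energy is the trifluoromethyl member's reaction energy less the cyclopropyl member's.

The cyclopropyl member's reaction energy shifts by +9.1 kcal/mol between B3LYP-D3(BJ)/def2-SVP and B3LYP-D3(BJ)/def2-TZVP; the trifluoromethyl member's shifts by +9.6 kcal/mol; the difference reads -8.7 kcal/mol at B3LYP-D3(BJ)/def2-SVP and -8.2 kcal/mol at B3LYP-D3(BJ)/def2-TZVP and so changes by 0.5 kcal/mol.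

For 263 counted pairs from 257 reactions of the class, the median sizes are 9.1 kcal/mol for the shift of a reaction energy and 0.4 kcal/mol for the change of a difference; in eight pairs out of ten the change stays at 0.8 kcal/mol or less; a lower member is named at B3LYP-D3(BJ)/def2-SVP in 197 pairs; at B3LYP-D3(BJ)/def2-TZVP that member stays lower in 189, gives way in none, and the call is too close in 8; the pairs counted for the class include this pair.

For a pair of the class that was not counted, carry the difference at B3LYP-D3(BJ)/def2-SVP over unchanged; eight times out of ten the difference at B3LYP-D3(BJ)/def2-TZVP lies within 0.8 kcal/mol of that; the ranking is kept in 189 of 197 ranked pairs; a difference changes by 0.4 kcal/mol in the median, a reaction energy on its own shifts by 9.1 kcal/mol: at least twice as much; whether either level is right in itself, these counts do not say.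

This pair: a change of 0.5 kcal/mol in the difference, within the 0.8 kcal/mol that covers eight pairs in ten; and the trifluoromethyl member keeps the lower reaction energy from B3LYP-D3(BJ)/def2-SVP to B3LYP-D3(BJ)/def2-TZVP.

How often such an estimate holds was counted on some computed cases of the class; for further cases it may hold less often.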